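Which bonds have to be made and broken in `C[C:3]1=[CH:8][CH2:4][S:6](=O)(=O)[CH2:1]1>>C[C:3]([CH:8]=[CH2:4])=[CH2:1].O=[S:6]=O`? C4-S6 breaks and C1-S6 breaks. C4-C8 rises to a double bond, C3-C1 rises to a double bond, and C8-C3 drops to a single bond. So no new connection between atoms appears anywhere: two bonds are cut and three change their order.

Now read the reactant with me. What is the ring? It has five atoms: going round, S6, C1, C3, C8 and C4. Sulfur carries two oxygens, each drawn with a double bond, and has two carbon neighbours, C1 and C4. Both of those carbons are methylene groups. Between them lie C3 and C8, joined by the one double bond of the ring. C3 bears the methyl group, and C8 bears one hydrogen.

What stands on the product side? Two molecules. Sulfur keeps both its oxygens and leaves with no carbon neighbour, as sulfur dioxide. The carbons C1, C3, C8 and C4 form an open chain with a double bond at each end and a single bond in the middle: a diene, isoprene, whose methyl group still stands on C3.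

Follow the atoms one by one. C1 and C4 each end as a terminal methylene, still with two hydrogens. C8 keeps its hydrogen. No hydrogen changes its place, and the methyl group is carried along. Nothing bears a formal charge on either side. The single bond in the middle of the diene is the double bond of the ring as drawn, and each carbon that held sulfur ends in a double bond to its ring neighbour: C1 to C3, C4 to C8. All of this is one step, with one saddle point between the ring and the two fragments. How high is that saddle point?

No structure was relaxed in a solvent: each number there rests on single points at the gas-phase geometries and is set against the gas phase; energies are electronic, at B3LYP-D3(BJ)/def2-SVP, the barrier counted from the minimum at the reactant end of the path; 0.5 kcal/mol or less counts as about the same. For this one step, the calculation gives a barrier of 20.3 kcal/mol in the gas phase. In the conductor-like model acetonitrile raises the barrier by 1.3 kcal/mol and toluene raises it by 0.8 kcal/mol. In SMD acetonitrile raises the barrier by 1.4 kcal/mol and toluene raises it by 0.8 kcal/mol. Which of the two continuum models is used, the conductor-like one or SMD, moves the barrier by no more than 0.5 kcal/mol for either solvent. By charge is meant the IAO charge. The labelled atoms are the sulfur S6 and the four ring carbons C1, C3, C8 and C4; at them C4-S6 breaks, C1-S6 breaks, C4-C8 rises to a double bond, C3-C1 rises to a double bond, and C8-C3 drops to a single bond. At the transition state the labelled atoms bear 0.62 e less charge, signs aside, than at the reactant end of the path. Of every 100 steps computed alike whose labelled atoms bear over 0.10 e less charge, signs aside, at the transition state, acetonitrile in the conductor-like model lowers the barrier in 30, leaves it about the same in 35 and raises it in 35: this step is one of the 35 with the higher barrier; in SMD acetonitrile raises this step's barrier. For steps of this kind the more reliable ωB97M-V/def2-TZVP puts the gas-phase barrier about 14 kcal/mol higher than B3LYP-D3(BJ)/def2-SVP does, which would make it about 34 kcal/mol for this step.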